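The forecaster's first thought on seeing `C[CH:3]([OH:9])[CH:5]=[C:4]=N` and `[H]/N=[C:4]([OH:9])/[CH:5]=[CH:3]/C` side by side is that a hydroxyl group would have to walk across a three-carbon frame. Let us draw that on the board before we follow it any further. O9 sits on C3, the carbon that also bears the methyl group. C3 is joined to C5, C5 to C4, and C4 carries the nitrogen. In the product O9 is on C4. So C3-O9 breaks and O9-C4 forms. In the drawings C3-C5 rises to a double bond, and C5-C4 drops to a single bond. The reacting atoms C3, C5, C4 and O9 make a ring of four atoms at the transition state.

Now the reasoning from the structures alone. The forecaster reasoned that C4 would be an electrophilic carbon, so that the oxygen could approach it with some transfer of charge. It reasoned that this should bring the barrier below that of a hydroxyl shift across a plain allyl frame. The forecaster thought that the methyl group on C3 would stabilise whatever positive character develops there as the carbon-oxygen bond stretches. Against this, the forecaster judged that a four-membered cyclic arrangement would be geometrically and electronically unfavourable for such a shift, so that the barrier should stay large for a unimolecular process without a medium around it.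

On the geometry, the forecaster pictured the migrating group roughly midway between its two termini, and it expected both partial bonds to be long. The forming bond was expected to be slightly the longer of the two, because the forecaster thought of the oxygen as arriving at a carbon still held in a cumulated system. The forecaster argued that a more stable product might shift the transition state toward the reactant side, but it reasoned that the symmetric bridging would count for more. Its guess for the position was therefore central.

We turn to the optimised structures, and we take the breaking bond to begin with. The starting alcohol has C3-O9 measuring 1.41 Å at the reactant end of the path. At the saddle point we find C3-O9 measuring 1.92 Å at the transition state. For this stretched bond, the forecast of 1.95 Å for C3-O9 was 0.03 Å too long, which counts as a hit.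

Next the other side of the bridge, where the oxygen arrives. The calculation finds O9-C4 measuring 1.82 Å, on its way to O9-C4 measuring 1.36 Å at the product end of the path. The blind forecast of 2.00 Å for O9-C4 at the transition state was 0.18 Å too long. The guess that the forming bond would be slightly longer than the breaking bond did not hold: it is the shorter.

How far have the bonds come by this point? Here we need a convention: charges are IAO charges and bond orders are Wiberg bond orders in the IAO basis, at B3LYP-D3(BJ)/def2-SVP. The bridging oxygen holds C3-O9 with a bond order of 0.49 at the transition state and O9-C4 with a bond order of 0.49. In the carbon frame we see C3-C5 with a bond order of 1.29 and C5-C4 with a bond order of 1.38. Counted as progress, C3-O9 has made 50% of its change in bond order, and O9-C4 has made 47% of its change in bond order. The computed measure for the whole set of changes is a synchronicity of 0.96 at the transition state. As to where on the path the saddle point lies, the blind forecast that the transition state would be central holds: this is a central transition state.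

What remains is the height of the climb. Before we write an energy on the board we fix how we count: energies are given in electronic energy at ωB97M-V/def2-TZVP//B3LYP-D3(BJ)/def2-SVP in the gas phase, unless something else is named, and a barrier is counted from the minimum at the reactant end of the path. The two ends of the path are separated by a -20.5 kcal/mol reaction energy in electronic energy between the minima at the two ends of the path at ωB97M-V/def2-TZVP//B3LYP-D3(BJ)/def2-SVP in the gas phase. For the passage through the four-atom ring the computed result is a barrier of 54.2 kcal/mol in electronic energy above the minimum at the reactant end of the path at ωB97M-V/def2-TZVP//B3LYP-D3(BJ)/def2-SVP in the gas phase. On that height, the blind forecast of 42.0 kcal/mol for the barrier in electronic energy above the minimum at the reactant end of the path at ωB97M-V/def2-TZVP//B3LYP-D3(BJ)/def2-SVP in the gas phase was 12.2 kcal/mol too low.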